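Which bonds have to be made and broken, atom by atom, in `[CH-:2]=[NH2+:6].NOC[CH3:8]>>NOC[CH2:8][CH2:2][NH2:6]`? The bonds that change in this step: a carbon-carbon bond forms, a carbon-hydrogen bond forms, a carbon-hydrogen bond breaks and a carbon-nitrogen double bond becomes a single bond; the members of its class, steps that start from two molecules, drawn from a public data set and recomputed here, share this pattern. The sorting looks at the changing bonds and at which of them share an atom, at nothing beyond in the molecules; the members hold up to 10 non-hydrogen atoms.

What are the two molecules? One holds two non-hydrogen atoms, C2 and N6, joined by a double bond. C2 carries one hydrogen and a formal negative charge, and N6 carries two hydrogens and a formal positive charge. The other molecule is a saturated chain. C8 is its methyl carbon, and H8 is one of the three hydrogens on C8. The neighbour of C8 is a methylene carbon bound to an oxygen, and that oxygen bears an amino group.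

Which atoms do the changing bonds join? C2 takes part in both new bonds: C2-C8 forms, C2-H8 forms and C8-H8 breaks in the same step. The hydrogen of the new C2-H8 bond is thus the one that C8 bore. C2-N6 drops to a single bond in the same step.

What ring is there at the saddle point? C2, C8 and H8 form a ring of three atoms there, and N6 lies outside it.

What is new in the product? The new C2-C8 bond gives a chain of three carbons, with N6 as an amino nitrogen at its end. C2 now bears two hydrogens, the former H8 among them, and neither C2 nor N6 bears a formal charge. C8 is now a methylene carbon.

One level throughout, B3LYP-D3(BJ)/def2-SVP, geometries and harmonic frequencies included; 298.15 K, ideal gases at 1 atm each; in this class two molecules meet at the saddle point; each barrier is taken from the separated molecules. Zero-point energy, thermal enthalpy and entropy all change on the way up; the first two changes, and minus the temperature times the third, make the electronic barrier a free energy of activation. This step's barrier: 16.8 kcal/mol in electronic energy, 27.1 kcal/mol in free energy; the correction is +10.3 kcal/mol. The entropy term alone comes to +11.5 kcal/mol: at the saddle point two molecules move as one unit, and free motion has turned into vibration. Four in five of 38 counted steps of the class show a correction from +7.8 kcal/mol to +10.6 kcal/mol, median +9.3 kcal/mol; this step's correction lies inside that range. With 9.3 kcal/mol added, the electronic barrier met the barrier in free energy within 1.5 kcal/mol in at least four of five counted steps; the same serves for a further step of the class. 16.8 kcal/mol plus 9.3 kcal/mol makes 26.1 kcal/mol; computed: 27.1 kcal/mol; the gap, 1.0 kcal/mol, lies inside the margin.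

How often such an estimate holds was counted on some computed cases of the class; for further cases it may hold less often.

On the same geometries the more reliable ωB97M-V/def2-TZVP gives this step an electronic barrier of 26.7 kcal/mol.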